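Student: Given `N#Cc1cccc(-c2ccc[c:8]([N:9]=[N+:7]=[N-:2])[n:5]2)c1>>N#Cc1cccc(-c2ccc[c:8]3[n:9][n:7][n:2][n:5]23)c1`, how high is the barrier, and what does the transition state look like?

Tutor: Let us take it slowly. Seeing only these structures, the forecaster reasoned that the ring nitrogen N5 would use its lone pair to attack the terminal nitrogen N2 of the azide on C8. It reasoned that nothing would break and that the azide would simply bend as its end swung toward N5.

Now read the drawing itself. The azide chain runs from C8 through N9 and N7 to N2, and N5 is the ring nitrogen beside C8. The aryl ring with the cyano group in its meta position is bonded to the other carbon beside N5. The product side carries a new five-membered ring fused to the pyridine ring. N5-N2 is the bond that forms. The step drawn here, read from left to right, is an azide-tetrazole ring closure.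

What would that closure cost? The forecaster reasoned that bending the nearly linear azide would be the main expense. It expected a further price as N5 gave up part of the character of the pyridine ring on entering a bicyclic system. It also thought that bringing the formally negative N2 near N5 would cost energy. The forecaster judged that the cyano group would slightly blunt N5 and nudge the barrier upward. The gain should be a new and stable ring.

For the transition state the forecaster pictured N5 and N2 apart but clearly interacting and the azide already bent. It reasoned that bond formation would be advanced while the ring stayed short of its final geometry. The forecaster concluded that the transition state would be central.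

Now to the calculation. From here on, energies are given in free energy (harmonic, 1 atm) at B3LYP-D3(BJ)/def2-TZVP//B3LYP-D3(BJ)/def2-SVP in the gas phase, unless something else is named, and a barrier is counted from the reactant at its lowest located minimum. The closure of the ring faces a 21.3 kcal/mol barrier in free energy (harmonic, 1 atm) above the reactant at its lowest located minimum at B3LYP-D3(BJ)/def2-TZVP//B3LYP-D3(BJ)/def2-SVP in the gas phase. The blind forecast of 23.0 kcal/mol for the barrier in free energy (harmonic, 1 atm) above the reactant at its lowest located minimum at B3LYP-D3(BJ)/def2-TZVP//B3LYP-D3(BJ)/def2-SVP in the gas phase came out 1.7 kcal/mol too high, which counts as a hit. Across the step as a whole, the calculation has a reaction energy of 6.2 kcal/mol in free energy (harmonic, 1 atm) between the separate, relaxed molecules of the two sides at B3LYP-D3(BJ)/def2-TZVP//B3LYP-D3(BJ)/def2-SVP in the gas phase. The path runs in one stage.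

Next comes the forming bond, where the optimised structure has an N5-N2 distance of 1.96 Å at the transition state. The forecast of 1.95 Å for N5-N2 came out 0.01 Å too short, which counts as a hit. The same bond ends at an N5-N2 distance of 1.36 Å at the product end of the path.

For the electrons, the bond orders are of Wiberg's kind, in the IAO basis and the charges are IAO charges, at B3LYP-D3(BJ)/def2-SVP. The saddle point shows an N5-N2 bond order of 0.48 at the transition state, beside a C8-N9 bond order of 1.19 and an N7-N2 bond order of 2.06. N5-N2 has covered 39% of the way to its product bond order. The blind forecast that the transition state would be central does not hold: this is an early transition state.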